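For the step `C[Si](C)(C)[C:9]([CH2:7][SiH:4](C)C)=[O:1]>>C[Si](C)(C)[C:9](=[CH2:7])[O:1][SiH:4](C)C`, where on the path between reactant and product does the saddle point lie, and where does that place the step among others of its class?

The bond Si4-O1 has to be made and the bond Si4-C7 has to be broken. The step drawn here, read from left to right, is a 1,3-shift of a silyl group from carbon to oxygen.

The reactant, `C[SiH:4](C)[CH2:7][C:9](=[O:1])[Si](C)(C)C`, is a ketone with O1 doubly bonded to the carbonyl carbon C9. Two groups stand on C9: a trimethylsilyl group, joined directly through its silicon, and the methylene carbon C7. C7 bears two hydrogens and Si4, the silicon of a dimethylsilyl group. Si4 thus carries two methyl groups and one hydrogen besides its bond to C7. Read along the chain, the reacting atoms run Si4, C7, C9, O1. C7 and O1 are both bonded to C9, which makes them the two ends of a three-atom unit, and Si4 starts on the carbon end of that unit.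

The product, `[CH2:7]=[C:9]([O:1][SiH:4](C)C)[Si](C)(C)C`, is a silyl enol ether. Si4 stands on O1, and O1 links Si4 to C9. C7 is a terminal methylene group doubly bonded to C9. Between the two structures, Si4-O1 forms and Si4-C7 breaks. In the same step, C7-C9 rises to a double bond and C9-O1 drops to a single bond. One bond therefore forms, one breaks and two change their order, all among the four atoms Si4, C7, C9 and O1.

The groups at these atoms stay where they are drawn. The two methyl groups and the hydrogen on Si4 travel with it from carbon to oxygen. The trimethylsilyl group stands on C9 in both structures, so the carbon at the centre of the shift bears a silicon group from start to finish. C7 bears its two hydrogens on both sides of the arrow. O1 carries a substituent only in the product, where that substituent is the dimethylsilyl group.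

Energies are electronic, at B3LYP-D3(BJ)/def2-SVP in the gas phase, counted from the minimum at the reactant end of the path; how far a bond has come means the share made of its change in Wiberg bond order between the path's two ends. This step's barrier is 32.9 kcal/mol and its reaction energy -11.3 kcal/mol. At the saddle point Si4-O1 measures 1.98 Å (bond order 0.42) and Si4-C7 measures 2.27 Å (bond order 0.39). At the saddle point the two forming and breaking bonds have come 54% of their way on the mean; its class, 56 steps computed alike, has a median of 54%, with eight of ten from 52% to 55%: this step lies at that median. Halved at the median of their reaction energies, -7.7 kcal/mol, these steps show a median of 54% at the saddle points of the more downhill half and of 54% in the other half: within a point of each other: in this class the two halves do not part; this step is of the more downhill half. Three classes computed alike, in the order of their median reaction energies, each with that median and with the median of how far the bonds have come at its saddle points: a 1,3-dipolar cycloaddition of a nitrile sulfide to an alkene, 662 steps: -34.8 kcal/mol, 27%; this step's class, 56 steps: -7.7 kcal/mol, 54%; an ester pyrolysis (syn elimination of an acid from a carboxylic or carbonic ester), 68 steps: +9.2 kcal/mol, 53%. Eight of ten or more of the steps of this step's class keep within 2 points of its median; allow for as much on a next step of the class. At the more reliable ωB97M-V/def2-TZVP the median reaction energy for the 1,3-dipolar cycloaddition of a nitrile sulfide to an alkene would be about -45 kcal/mol in place of -34.8 kcal/mol.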